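How high is the barrier in `[CH2:6]=[N+:3]=[N-:7].COC(=O)C[C:5]#[CH:1]>>COC(=O)C[C:5]1=[CH:1][N:7]=[N:3][CH2:6]1`, and how far does that number differ from level to level?

Start with the bonds. Two bonds form, C6-C5 and N7-C1, and none breaks as drawn. C6 is the carbon end of the diazo compound, N7 is its terminal nitrogen, and N3 stands between them. C5 and C1 are the two carbons of the triple bond: C1 carries the hydrogen, and C5 carries the methylene group that links it to the ester group. C6-N3 drops to a single bond, and C5-C1 drops to a double bond.

The step drawn here, read from left to right, is a 1,3-dipolar cycloaddition of a diazo compound to an alkyne.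

At the saddle point the reacting atoms form a ring of five atoms. That structure and the minima on both sides were optimised at B3LYP-D3(BJ)/def2-SVP, and each other level here is a single point on those structures.

So how high is the saddle point, and what is the reaction energy? The setting, unless another is named: electronic energy, B3LYP-D3(BJ)/def2-SVP, the gas phase, with a barrier measured from the separated molecules. The step has a barrier of 12.1 kcal/mol above the separated molecules, in electronic energy at B3LYP-D3(BJ)/def2-SVP in the gas phase. Its two ends are linked by a reaction energy of -56.9 kcal/mol between the separate, relaxed molecules of the two sides, in electronic energy at B3LYP-D3(BJ)/def2-SVP in the gas phase.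

Now to your second question: what does each other level give? Take one functional after another, beginning with B3LYP/6-31G(d). This single point gives a barrier of 16.2 kcal/mol above the separated molecules, in electronic energy at B3LYP/6-31G(d)//B3LYP-D3(BJ)/def2-SVP in the gas phase. In electronic energy in the gas phase, the change from B3LYP-D3(BJ)/def2-SVP to B3LYP/6-31G(d)//B3LYP-D3(BJ)/def2-SVP raises the barrier, counted from the separated molecules, by 4.1 kcal/mol. For the two ends of the step, the calculation has a reaction energy of -56.4 kcal/mol between the separate, relaxed molecules of the two sides, in electronic energy at B3LYP/6-31G(d)//B3LYP-D3(BJ)/def2-SVP in the gas phase.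

What about ωB97X-D/6-311+G(d,p)? Its single point gives a barrier of 16.4 kcal/mol above the separated molecules, in electronic energy at ωB97X-D/6-311+G(d,p)//B3LYP-D3(BJ)/def2-SVP in the gas phase. In electronic energy in the gas phase, the change from B3LYP-D3(BJ)/def2-SVP to ωB97X-D/6-311+G(d,p)//B3LYP-D3(BJ)/def2-SVP raises the barrier, counted from the separated molecules, by 4.3 kcal/mol. The two ends of the step then stand at a reaction energy of -59.3 kcal/mol between the separate, relaxed molecules of the two sides, in electronic energy at ωB97X-D/6-311+G(d,p)//B3LYP-D3(BJ)/def2-SVP in the gas phase.

That leaves ωB97M-V/def2-TZVP. Here the saddle point comes out at a barrier of 16.2 kcal/mol above the separated molecules, in electronic energy at ωB97M-V/def2-TZVP//B3LYP-D3(BJ)/def2-SVP in the gas phase. In electronic energy in the gas phase, the change from B3LYP-D3(BJ)/def2-SVP to ωB97M-V/def2-TZVP//B3LYP-D3(BJ)/def2-SVP raises the barrier, counted from the separated molecules, by 4.1 kcal/mol. The last number for the two ends is a reaction energy of -58.3 kcal/mol between the separate, relaxed molecules of the two sides, in electronic energy at ωB97M-V/def2-TZVP//B3LYP-D3(BJ)/def2-SVP in the gas phase.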